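Notes to self, one step to walk through: `C[B:7](C)[O:6][CH:1]=[CH2:8].N#Cc1cccc([CH:2]=[O:5])c1>>C[B:7](C)[O:5][C@H:2](c1cccc(C#N)c1)[CH2:8][CH:1]=[O:6]`. Reading the drawing: B7 carries two methyl groups and sits on O6, O6 sits on C1, and C1 is doubly bonded to the methylene end C8. On the other molecule, C2 is the aldehyde carbon, doubly bonded to O5, and it carries a hydrogen and a benzene ring with a cyano group on it. As drawn, from left to right, this step is an aldol addition of a boron enolate to an aldehyde over a ring of six in which boron passes from the enolate's oxygen to the aldehyde's. Partner A is `[CH2:8]=[CH:1][O:6][B:7](C)C`, which bears C1, O6, B7 and C8, and partner B is `N#Cc1cccc([CH:2]=[O:5])c1`, which bears C2 and O5.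

Bookkeeping from the structures: C8-C2 forms, B7-O5 forms, and O6-B7 breaks. C1-O6 rises to a double bond, while C8-C1 and O5-C2 each drop to a single bond. Still open: how long are the three key bonds at the saddle point, how far has each one come, which partner gives up charge, and how high is the barrier?

Now the saddle point. The reacting atoms form a ring of six, in a chair. The optimised structure has C8-C2 at 2.21 Å and B7-O5 at 1.57 Å and O6-B7 at 1.53 Å at the transition state. For the progress of each bond, a convention: bond orders are Wiberg bond orders in the IAO basis and charges are IAO charges, at B3LYP-D3(BJ)/def2-SVP. Start with boron's two contacts, where B7-O5 stands at 57% of its change in bond order at the transition state, and O6-B7 stands at 34% of its change in bond order. At the transition state, O6-B7 is less advanced than B7-O5. What about the carbon-carbon bond? C8-C2 stands at 35% of its change in bond order at the transition state. Where between reactant and product does this structure lie? The transition state is central.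

Which way does charge move between the partners? Partner B has given up 0.06 e of charge at the transition state, and partner A has taken up 0.06 e of charge at the transition state.

Now energies. Unless something else is named, barriers are counted from the separated molecules and given in electronic energy, in the gas phase, at ωB97M-V/def2-TZVP//B3LYP-D3(BJ)/def2-SVP. How high is the climb? The calculation gives a barrier of 4.0 kcal/mol above the separated molecules, in electronic energy at ωB97M-V/def2-TZVP//B3LYP-D3(BJ)/def2-SVP in the gas phase. What does bending each partner into shape cost? The electronic distortion energy of partner A at B3LYP-D3(BJ)/def2-SVP in the gas phase, 41.7 kcal/mol, is larger than that of partner B, 9.0 kcal/mol. Against that bending stands an electronic interaction energy of -52.0 kcal/mol between the two distorted partners at the transition state at B3LYP-D3(BJ)/def2-SVP in the gas phase. And where does the step end? It ends with a reaction energy that comes to -25.4 kcal/mol between the separate, relaxed molecules of the two sides, in electronic energy at ωB97M-V/def2-TZVP//B3LYP-D3(BJ)/def2-SVP in the gas phase.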